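On the drawing `FC(F)(F)[C:2]([O:9][C@H:1](Cc1ccccc1)[CH:3]=[CH2:5])=[NH:7]>>FC(F)(F)[C:2](=[O:9])[NH:7][CH2:5]/[CH:3]=[CH:1]/Cc1ccccc1` the new bond to make is N7-C5. The bond to break is O9-C1. The step drawn here, read from left to right, is a [3,3]-sigmatropic rearrangement of an allylic imidate to an amide (the Overman type). The left-hand molecule is an imidate. Its C2 carries a trifluoromethyl group, is double-bonded to N7, which bears one hydrogen, and is single-bonded to O9. O9 links C2 to C1, a stereocentre as drawn, whose other three substituents are a hydrogen, a benzyl group and a vinyl group made up of C3 and the terminal methylene carbon C5. The right-hand molecule is an amide of trifluoroacetic acid: N7 bears one hydrogen, and the chain on it runs through C5 and C3 to C1, which carries the benzyl group. C1 and C5 are the two ends of a three-carbon unit with C3 in the middle; O9 and N7 are the two ends of a unit with C2 in the middle. N7-C5 forms, joining the nitrogen to the terminal carbon of the vinyl group, and O9-C1 breaks, parting the oxygen from the carbon that bears the benzyl group. C2-O9 rises to a double bond, which makes C2 the amide carbonyl carbon, and N7-C2 drops to a single bond. C1-C3 rises to a double bond and C3-C5 drops to a single bond. The new double bond is drawn trans, with C5 and the benzyl methylene on opposite sides, and C1, now an alkene carbon with one hydrogen, is no stereocentre on the product side. Each reaction energy is taken between the reactant and the product, each at its lowest located minimum; both levels are run on one set of geometries, from B3LYP-D3(BJ)/def2-SVP; all energies are electronic energies in the gas phase. For this step the calculation gives a reaction energy of -16.7 kcal/mol at B3LYP-D3(BJ)/def2-SVP and of -14.6 kcal/mol at ωB97M-V/def2-TZVP: the reaction energy shifts by +2.1 kcal/mol. In this class, with 279 steps counted, the median shift is +2.6 kcal/mol and eight of ten fall between +0.6 kcal/mol and +4.7 kcal/mol; among those counted, this step lies inside that span. On a further step of the class, add 2.6 kcal/mol to the value at B3LYP-D3(BJ)/def2-SVP, and the result estimates that step's reaction energy at ωB97M-V/def2-TZVP, allowing 2.1 kcal/mol, that span's farthest reach from its median; the margin is on the shift between the two levels alone, not on how accurate either level is. Worked on this step, -16.7 kcal/mol plus 2.6 kcal/mol makes -14.1 kcal/mol; at ωB97M-V/def2-TZVP the calculation gives -14.6 kcal/mol; the difference, 0.5 kcal/mol, is inside the margin.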